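What could the forecaster see, and what could it not? It had no energy, no length and no charge from the calculation; what it had was the drawn structures, the bonds that change, the level, the medium and the question put to it. The drawing comes first. Partner A is `O=[C:6]=[CH:7]Cl`, which bears C6 and C7, and partner B is `[O:3]=[CH:1]c1ccc(C(F)(F)F)cc1`, which bears C1 and O3. Partner A carries two double bonds on C6, one to its oxygen and one to C7, and C7 bears the chlorine. In partner B, C1 is the aldehyde carbon, double-bonded to O3 and attached to a benzene ring, and the trifluoromethyl group stands opposite it on that ring. The product is drawn with a four-membered ring that holds a carbonyl group. Two bonds form: C7-C1 and C6-O3. C7-C6 drops to a single bond, and so does C1-O3.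

The forecaster judged C6 to be strongly electrophilic and O3 to be the best nucleophilic site of partner B. It expected the two new bonds to differ at the transition state, with the carbon-oxygen bond clearly shorter than the carbon-carbon bond. It reasoned that the chlorine on C7 should make C6 more electrophilic and should lower the barrier. It reasoned that the trifluoromethyl group should weaken O3 as a nucleophile but should make C1 more electrophilic, so that the two effects would partly cancel. It guessed the barrier for the uncatalysed gas-phase step from the encounter complex. It expected a central transition state.

What has to be known now? Before any length can mean anything, one must ask what kind of point is being measured, and whether anything stands between the partners and the product. The transition state has a single imaginary frequency of 352i cm-1, and along the path the bonds change in one stage.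

How close have the reacting atoms come at that point? The new carbon-carbon bond comes to C7-C1 at 1.56 Å at the product end of the path, and the optimised structure has C7-C1 at 2.48 Å at the transition state. The forecast of 2.30 Å for C7-C1 is 0.18 Å shorter than the calculated value. The new bond to oxygen comes to C6-O3 at 1.37 Å at the product end of the path, and the same structure has C6-O3 at 1.71 Å at the transition state. As for this second contact, the forecast of 1.85 Å for C6-O3 is 0.14 Å longer than the calculated value and counts as a hit.

Is a distance enough to say how much bond exists between two atoms? A sceptic would ask for a second measure. Bond orders are Wiberg bond orders in the IAO basis and charges are IAO charges, at B3LYP-D3(BJ)/def2-SVP. The two forming bonds stand at a C7-C1 bond order of 0.21 at the transition state and a C6-O3 bond order of 0.49. The two drawn as double bonds in the partners carry a C7-C6 bond order of 1.37 and a C1-O3 bond order of 1.36. How much of the way does that make? C7-C1 has covered 22% of the way to its product bond order, and C6-O3 has covered 47% of the way to its product bond order. The two forming bonds have made 34% of their change in bond order on average, with a synchronicity of 0.63 at the transition state. The blind forecast that the transition state would be central does not hold: the transition state is early. C6-O3 is further along than C7-C1 at the transition state. The motion across the saddle can be asked the same question. Of the stretching of the two forming bonds in the imaginary mode, C6-O3 makes up 86%, and of the stretching of the two forming bonds in the imaginary mode, C7-C1 makes up 14%.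

What about the electrons? One needs the orbital energies of the separate partners, and then the charges along the path. The gap from the HOMO of partner A to the LUMO of partner B at B3LYP-D3(BJ)/def2-SVP, 4.1 eV, is smaller than the gap from the HOMO of partner B to the LUMO of partner A at B3LYP-D3(BJ)/def2-SVP, 5.3 eV. Which way has charge travelled between the partners by the saddle? Partner B has given up 0.05 e of charge at the transition state, and partner A has taken up 0.05 e of charge at the transition state. Atom by atom, C1 goes from a charge of 0.26 e on C1 at the reactant end of the path to a charge of 0.21 e on C1 at the transition state, and O3 goes from a charge of -0.40 e on O3 at the reactant end of the path to a charge of -0.37 e on O3 at the transition state. On partner A, C6 goes from a charge of 0.43 e on C6 at the reactant end of the path to a charge of 0.44 e on C6 at the transition state, and C7 goes from a charge of -0.36 e on C7 at the reactant end of the path to a charge of -0.32 e on C7 at the transition state.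

What does reaching this geometry cost? Energies enter here, so their convention has to be fixed. Barriers are counted from the complex of the two partners; unless something else is named they are given in electronic energy, in the gas phase, at ωB97M-V/def2-TZVP//B3LYP-D3(BJ)/def2-SVP. Bending each partner into its transition-state shape has its own price, and the electronic distortion energy of partner B at B3LYP-D3(BJ)/def2-SVP in the gas phase, 5.6 kcal/mol, is smaller than that of partner A, 20.3 kcal/mol. The ledger closes with the interaction between the distorted partners: the 20.3 kcal/mol of electronic energy to distort partner A, the 5.6 kcal/mol of electronic energy to distort partner B and the electronic interaction energy of -13.3 kcal/mol between them add up to the barrier of 12.6 kcal/mol in electronic energy above the separated molecules at B3LYP-D3(BJ)/def2-SVP in the gas phase. The other starting point gives a barrier of 19.4 kcal/mol in electronic energy above the complex of the two partners at B3LYP-D3(BJ)/def2-SVP in the gas phase. Keep basis-set superposition in mind: with a double-zeta basis, partners that sit close use each other's basis functions, so the complex and the saddle point both come out a few kcal/mol too low relative to the separated molecules.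

Does a continuum of solvent shift the barrier? For one continuum medium, going from the gas phase to a conductor-like polarizable continuum model of toluene at B3LYP-D3(BJ)/def2-SVP, in electronic energy, moves the barrier, counted from the separated molecules, by 0.1 kcal/mol, which counts as about the same. For a second, going from the gas phase to a conductor-like polarizable continuum model of acetonitrile at B3LYP-D3(BJ)/def2-SVP, in electronic energy, moves the barrier, counted from the separated molecules, by 0.0 kcal/mol, which counts as about the same.

What of the step as a whole, from one end of the path to the other? The calculation has a -30.0 kcal/mol reaction energy in electronic energy between the minima at the two ends of the path at ωB97M-V/def2-TZVP//B3LYP-D3(BJ)/def2-SVP in the gas phase.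

And how much does the height of the barrier depend on the functional chosen? One functional gives a barrier of 17.2 kcal/mol in electronic energy above the complex of the two partners at PBE0-D3(BJ)/def2-TZVP//B3LYP-D3(BJ)/def2-SVP in the gas phase. A second gives a barrier of 24.1 kcal/mol in electronic energy above the complex of the two partners at M06-2X/6-311+G(d,p)//B3LYP-D3(BJ)/def2-SVP in the gas phase. A third gives a barrier of 24.7 kcal/mol in electronic energy above the complex of the two partners at ωB97X-D/6-311+G(d,p)//B3LYP-D3(BJ)/def2-SVP in the gas phase. Last comes a barrier of 23.6 kcal/mol in electronic energy above the complex of the two partners at ωB97M-V/def2-TZVP//B3LYP-D3(BJ)/def2-SVP in the gas phase. The blind forecast of 30.0 kcal/mol for the barrier in electronic energy above the complex of the two partners at ωB97M-V/def2-TZVP//B3LYP-D3(BJ)/def2-SVP in the gas phase lies 6.4 kcal/mol over the calculated value.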